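`COC(=O)[N-:2]/[N+:5](C)=[N:3]/C.[CH2:1]=[CH2:7]`

Five atoms make up the ring in which the bonds change: N2, N5 and N3 from `C/[N:3]=[N+:5](\C)[N-:2]C(=O)OC`, C1 and C7 from `[CH2:1]=[CH2:7]`. The chain of three nitrogens is the part to draw carefully. N2 bears the formal negative charge and the methoxycarbonyl group. N5, in the middle of the chain, bears the formal positive charge and a methyl group. N3, at the other end, bears a second methyl group and is double-bonded to N5. The partner is ethylene, two methylene ends joined by a double bond, with only hydrogens on each carbon.

The two ends of the nitrogen chain are the atoms that take up the carbons: N3-C1 forms at one end and N2-C7 forms at the other. The product is `COC(=O)[N:2]1[CH2:7][CH2:1][N:3](C)[N:5]1C`. Walking round its ring: N2, N5, N3, C1, C7, and back to N2 through the new bond N2-C7. That makes a saturated five-membered ring with three nitrogens in a row and two carbons. N3-N5 drops to a single bond, and C1-C7 drops to a single bond as well. Each ring nitrogen keeps its substituent, the methoxycarbonyl group on N2 and a methyl group on each of N5 and N3, and the formal charges of the reactant are gone.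

Four things are open. Where along the path does the transition state lie? How high is the barrier? Is there an intermediate on the way? And do N3-C1 and N2-C7 change together, or one after the other?

Conventions for these notes: energies are given in electronic energy at B3LYP-D3(BJ)/def2-SVP in the gas phase, unless something else is named, and a barrier is counted from the complex of the two partners. Also, by bond order is meant the Wiberg bond order in the IAO basis.

The atoms to watch are the two pairs that end up bonded, N3 with C1 and N2 with C7. 26% into the stretch of the path in which the bonds change, the electronic energy at B3LYP-D3(BJ)/def2-SVP in the gas phase stands at 8.4 kcal/mol above the complex of the two partners; N3-C1 is 2.42 Å long (bond order 0.15), N2-C7 is 2.44 Å long (0.14).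

Next comes the top of the climb, and the question of where it stands on the path. In the calculation, the transition state comes at 49% of the stretch of the path in which the bonds change, and judged by how far the bond changes have come, the transition state is early.

Now its height. The computed summit stands at a barrier of 11.7 kcal/mol in electronic energy above the complex of the two partners at B3LYP-D3(BJ)/def2-SVP in the gas phase. Right beside it goes a barrier of 15.5 kcal/mol in electronic energy above the complex of the two partners at ωB97M-V/def2-TZVP//B3LYP-D3(BJ)/def2-SVP in the gas phase.

On to the product end, with the same two pairs of atoms in view, now as members of the ring. 98% into the stretch of the path in which the bonds change, the electronic energy at B3LYP-D3(BJ)/def2-SVP in the gas phase stands at 24.3 kcal/mol below the complex of the two partners; N3-C1 is 1.57 Å long (bond order 0.94), N2-C7 is 1.60 Å long (0.90).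

For the profile as a whole, the path runs in one stage.

Last question, the order of the two new bonds. Taking each on its own, N3-C1 is half changed at 58% of the stretch of the path in which the bonds change, and N2-C7 is half changed at 60% of that stretch. For the pair, along the path N3-C1 and N2-C7 change together.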